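In `COC(=O)[c:3]1o[cH:6][cH:8][cH:1]1.COC(=O)C[CH:9]=[O:4]>>COC(=O)C[C@H:9]1[C@@H:6]2O[C@@:3](C(=O)OC)([CH:1]=[CH:8]2)[O:4]1`, an ester group sits on the furan carbon C3, beside the ring oxygen. The furan carbon C6, on the other side of that oxygen, carries a hydrogen, and the aldehyde carbon C9 carries a methylene group that bears a second ester group. C6-C9 forms and C3-O4 forms. C9-O4 drops to a single bond, C8-C1 rises to a double bond, C6-C8 drops to a single bond, and C1-C3 drops to a single bond. The step drawn here, read from left to right, is a hetero-Diels-Alder reaction of a diene with a heterodienophile. The reacting atoms form a ring of six atoms at the transition state, which is endo.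

The forecaster reasoned that the furan ring would give up a stabilization costing more than in an ordinary diene. It thought that the carbonyl pi bond would be stronger than an alkene pi bond. The forecaster expected the ester on C3 to withdraw electron density from the ring. It also expected the neighbouring ester-bearing methylene to activate the aldehyde only modestly. The forecaster judged that the step would be demanding. The forecaster concluded that the two new sigma bonds should only just outweigh the losses of the ring and the carbonyl.

Here the level is ωB97M-V/def2-TZVP//B3LYP-D3(BJ)/def2-SVP in the gas phase, energies are told in electronic energy and a barrier is measured from the separated molecules, save where something else is named. The calculation gives the step a barrier of 24.6 kcal/mol above the separated molecules, in electronic energy at ωB97M-V/def2-TZVP//B3LYP-D3(BJ)/def2-SVP in the gas phase. On the height of this climb, the blind forecast of 25.0 kcal/mol for the barrier in electronic energy above the separated molecules at ωB97M-V/def2-TZVP//B3LYP-D3(BJ)/def2-SVP in the gas phase was 0.4 kcal/mol too high, which counts as a hit.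

Zero-point energy is the vibrational energy that a molecule keeps even at absolute zero. With that term the step has a barrier of 26.4 kcal/mol above the separated molecules, in electronic energy with zero-point energy at ωB97M-V/def2-TZVP//B3LYP-D3(BJ)/def2-SVP in the gas phase. Enthalpy brings a barrier of 25.5 kcal/mol above the separated molecules, in enthalpy at ωB97M-V/def2-TZVP//B3LYP-D3(BJ)/def2-SVP in the gas phase. Free energy brings a barrier of 40.3 kcal/mol above the separated molecules, in free energy (harmonic, 1 atm) at ωB97M-V/def2-TZVP//B3LYP-D3(BJ)/def2-SVP in the gas phase. The treatment of low modes turns this into a barrier of 41.1 kcal/mol above the separated molecules, in free energy (low modes after Grimme, 1 atm) at ωB97M-V/def2-TZVP//B3LYP-D3(BJ)/def2-SVP in the gas phase. A change of standard state then leads to a barrier of 38.4 kcal/mol above the separated molecules, in free energy (harmonic, 1 M) at ωB97M-V/def2-TZVP//B3LYP-D3(BJ)/def2-SVP in the gas phase, and for the low-mode treatment to a barrier of 39.2 kcal/mol above the separated molecules, in free energy (low modes after Grimme, 1 M) at ωB97M-V/def2-TZVP//B3LYP-D3(BJ)/def2-SVP in the gas phase.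

The structures can also be kept while the method changes. Level after level on the same structures (the saddle point and the minima on both sides, from B3LYP-D3(BJ)/def2-SVP), the barrier in electronic energy above the separated molecules in the gas phase reads 23.4 kcal/mol at B3LYP-D3(BJ)/def2-SVP, 30.1 kcal/mol at B3LYP/6-31G(d), 22.4 kcal/mol at B3LYP-D3(BJ)/6-31G(d), 26.5 kcal/mol at ωB97X-D/6-311+G(d,p) and 24.6 kcal/mol at ωB97M-V/def2-TZVP. Against the level of the geometries, two of these stand out in the calculation. From B3LYP-D3(BJ)/def2-SVP to B3LYP/6-31G(d)//B3LYP-D3(BJ)/def2-SVP the barrier, counted from the separated molecules, rises by 6.7 kcal/mol; both barriers are in electronic energy in the gas phase. From B3LYP-D3(BJ)/def2-SVP to ωB97X-D/6-311+G(d,p)//B3LYP-D3(BJ)/def2-SVP the barrier, counted from the separated molecules, rises by 3.1 kcal/mol; both barriers are in electronic energy in the gas phase.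

Two continuum media come next. At B3LYP-D3(BJ)/def2-SVP, in electronic energy, a conductor-like polarizable continuum model of toluene in place of the gas phase raises the barrier, counted from the separated molecules, by 1.2 kcal/mol. At B3LYP-D3(BJ)/def2-SVP, in electronic energy, the SMD (solvation model based on density) continuum model of toluene in place of the gas phase raises the barrier, counted from the separated molecules, by 1.2 kcal/mol. At B3LYP-D3(BJ)/def2-SVP, in electronic energy, a conductor-like polarizable continuum model of acetonitrile in place of the gas phase raises the barrier, counted from the separated molecules, by 2.1 kcal/mol. At B3LYP-D3(BJ)/def2-SVP, in electronic energy, the SMD (solvation model based on density) continuum model of acetonitrile in place of the gas phase raises the barrier, counted from the separated molecules, by 1.7 kcal/mol.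

The step leads to the bicyclic product. The path has a reaction energy of 10.4 kcal/mol between the minima at the two ends of the path, in electronic energy at ωB97M-V/def2-TZVP//B3LYP-D3(BJ)/def2-SVP in the gas phase. The same path has a reaction energy of 18.8 kcal/mol between the minima at the two ends of the path, in electronic energy at B3LYP-D3(BJ)/def2-SVP in the gas phase. The step has a reaction energy of 3.9 kcal/mol between the separate, relaxed molecules of the two sides, in electronic energy at ωB97M-V/def2-TZVP//B3LYP-D3(BJ)/def2-SVP in the gas phase. The blind forecast of -7.0 kcal/mol for the reaction energy in electronic energy between the separate, relaxed molecules of the two sides at ωB97M-V/def2-TZVP//B3LYP-D3(BJ)/def2-SVP in the gas phase was 10.9 kcal/mol too low.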